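`C[Si](C)(C)C[C:3]1=[N:5][C@H:4](C)[CH2:6]1>>C[Si](C)(C)C[C:3](=[CH2:6])/[N:5]=[CH:4]/C`

`C[C@@H:4]1[CH2:6][C:3](CC#N)=[N:5]1>>C/[CH:4]=[N:5]/[C:3](CC#N)=[CH2:6]`

The two reactions shown share their class: either one, taken from left to right as drawn, is a four-electron ring opening of a 1-azetine.

The same four atoms carry the change in both reactions: C3, N5, C4 and C6. On the left-hand side of the (trimethylsilyl)methyl member and of the cyanomethyl member stands a four-membered ring. Walking round it as a chemist draws it, C3 is double-bonded to N5, N5 is singly bonded to C4, C4 is bonded to the ring methylene C6, and C6 closes back onto C3. On the right-hand side the ring is open, and each member is a chain running from a methylene end at C6 through C3 and N5 to C4. The C6-C4 bond breaks. C3-N5 drops to a single bond. N5-C4 rises to a double bond, and C6-C3 rises to a double bond. The one group that is changed sits on C3: a (trimethylsilyl)methyl group in one member, a cyanomethyl group in the other. C3 is an atom whose bonds change, and the group stands on it on both sides: on a ring carbon at the left, and at the right on the carbon that holds C6 and N5. The methylene of the group is bonded directly to C3, and the trimethylsilyl or cyano end lies one atom further off.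

Only the level changes; the reaction energies stay electronic and in the gas phase; which member has the lower, that is the more negative, reaction energy is said only for differences above 1.0 kcal/mol; reactants and products keep the structures optimised at B3LYP-D3(BJ)/def2-SVP, at whichever level their energy is computed; right-hand side less left-hand side, taken between the reactant and the product, each at its lowest located minimum: that is either member's reaction energy.

At M06-2X/def2-TZVP, -3.0 kcal/mol is computed as the reaction energy of the (trimethylsilyl)methyl member, -5.5 kcal/mol as that of the cyanomethyl member, so that the cyanomethyl member lies 2.5 kcal/mol lower.

The reaction energies at ωB97M-V/def2-TZVP are -1.4 kcal/mol (the (trimethylsilyl)methyl member) and -3.7 kcal/mol (the cyanomethyl member): the cyanomethyl member is lower in reaction energy by 2.3 kcal/mol.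

The cyanomethyl member's reaction energy less the (trimethylsilyl)methyl member's equals the energy of an exchange on paper, in which the cyanomethyl member's reaction runs forwards and the (trimethylsilyl)methyl member's backwards.

As the level changes, the (trimethylsilyl)methyl member's reaction energy shifts by +1.6 kcal/mol, the cyanomethyl member's by +1.8 kcal/mol; the difference between the two changes by 0.2 kcal/mol, from -2.5 kcal/mol to -2.3 kcal/mol.

The count for this class covers 399 pairs built from 336 reactions: this change of level shifts a reaction energy by 2.1 kcal/mol and the difference within a pair by 0.2 kcal/mol, median sizes; in eight pairs out of ten the difference changes by at most 0.6 kcal/mol; of 296 pairs with a lower member at M06-2X/def2-TZVP, that member is still the lower at ωB97M-V/def2-TZVP in 273, the other one in none, and the call is too close in 23; the pairs counted for the class include this pair.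

For one more pair from the class, carry the difference at M06-2X/def2-TZVP over unchanged; eight times out of ten the difference at ωB97M-V/def2-TZVP lies within 0.6 kcal/mol of that; in 273 of the 296 ranked pairs the lower member stays the same; for a single reaction energy the median shift is 2.1 kcal/mol: at least twice a difference's 0.2 kcal/mol; the accuracy of either level is not what these counts test.

The rule, applied to this pair, misses by 0.2 kcal/mol, within the 0.6 kcal/mol allowed; and the cyanomethyl member keeps the lower reaction energy from M06-2X/def2-TZVP to ωB97M-V/def2-TZVP.

How often such an estimate holds was counted on some computed cases of the class; for further cases it may hold less often.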